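Look for the ring of atoms in which the bonds change, and read it off the reaction as drawn: `FC(F)(F)[C:4]#[N+:6][O-:7].O=[N+]([O-])/[CH:9]=[CH:3]/C1CC1>>O=[N+]([O-])[C@H:9]1[O:7][N:6]=[C:4](C(F)(F)F)[C@@H:3]1C1CC1`. What stands on the left? Two partners. In the nitrile oxide, C4 carries the trifluoromethyl group and a triple bond to N6, and N6 is bonded to O7; the drawing gives N6 a positive and O7 a negative formal charge. In the alkene, C9 carries the nitro group, C3 carries the cyclopropyl group, and a double bond joins C3 to C9.

Which atoms have to meet? Look at the right side. There C4 is bonded to C3 and O7 is bonded to C9, so the two ends of the chain C4, N6, O7 have closed onto the two ends of the double bond. The oxygen ends up on the carbon with the nitro group, and C4 on the carbon with the cyclopropyl group. At the saddle point the reacting atoms therefore form a ring of five atoms, running C4, N6, O7, C9, C3 and back to C4.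

Now follow the bonds round that ring. C4-C3 forms and O7-C9 forms in the same step. C3-C9 drops to a single bond, and C4-N6 drops to a double bond. What does each atom end up with? C4 starts with two neighbours and ends with three, having gained C3. O7 starts with one neighbour, N6, and ends with two, N6 and C9. C3 and C9 each keep their hydrogen and their group, and each becomes a stereocentre in the product. The formal charges on N6 and O7 are gone from the drawing of the product. The cyclopropyl ring and the trifluoromethyl group come through the step with their own bonds unchanged.

No structure was relaxed in a solvent: each number there rests on single points at the gas-phase geometries and is set against the gas phase; energies are electronic, at B3LYP-D3(BJ)/def2-SVP, the barrier counted from the complex of the two partners; 0.5 kcal/mol or less counts as about the same. In the calculation this step has a barrier of 15.1 kcal/mol in the gas phase. The conductor-like model raises the barrier by 0.3 kcal/mol in acetonitrile and raises it by 0.2 kcal/mol in toluene: both count as about the same as in the gas phase. SMD raises the barrier by 0.8 kcal/mol in acetonitrile and raises it by 0.9 kcal/mol in toluene. For toluene SMD leaves the barrier 0.7 kcal/mol above the conductor-like model's, the larger of the two gaps between the models. Charges are IAO charges. The labelled atoms are C4, N6 and O7 of the nitrile oxide and C3 and C9 of the alkene as drawn; at them C4-C3 and O7-C9 form, C3-C9 drops to a single bond and C4-N6 drops to a double bond. At the transition state the labelled atoms bear 0.20 e less charge, signs aside, than at the reactant end of the path. In every 100 steps computed alike whose labelled atoms bear over 0.10 e less charge, signs aside, at the transition state, acetonitrile in the conductor-like model lowers the barrier in 31, raises it in 33 and leaves it about the same in 36: this step belongs to the 36 with about the same barrier; in SMD acetonitrile raises this step's barrier.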